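`[N-:1]=[N+:7]=[O:8].C[C:5](CC#N)=[CH2:4]>>C[C@:5]1(CC#N)[N:1]=[N:7][O:8][CH2:4]1`

`[N-:1]=[N+:7]=[O:8].C[C:5](C(=O)C(F)(F)F)=[CH2:4]>>C[C@@:5]1(C(=O)C(F)(F)F)[N:1]=[N:7][O:8][CH2:4]1`

The pair shown is made of two reactions of a single class: each time, from left to right as drawn, a 1,3-dipolar cycloaddition of nitrous oxide to an alkene.

The left-hand side of both the cyanomethyl member and the trifluoroacetyl member holds the same nitrous oxide, a chain of N1, N7 and O8 with a negative formal charge on N1 and a positive formal charge on N7. Beside it stands an alkene whose double bond joins the methylene carbon C4 to C5, and C5 carries a methyl group. The right-hand side of each member is a single uncharged molecule with a ring of five atoms, linked as C5, N1, N7, O8, C4 and back to C5. It has two bonds that the left-hand side lacks: O8-C4 and N1-C5. The double bonds of the left-hand side give way at two places: C4-C5 drops to a single bond, and O8-N7 drops to a single bond.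

The one group changed stands on C5, an atom whose bonds change. In the cyanomethyl member it is joined to C5 through its methylene carbon, which bears the cyano group. In the trifluoroacetyl member it is joined to C5 through its carbonyl carbon, which bears the trifluoromethyl group. On the left-hand side, C5 is an alkene carbon holding this group; on the right-hand side, C5 is a ring carbon holding it, bonded to both N1 and C4.

Neither the kind of energy nor the medium changes: each number is an electronic reaction energy in the gas phase; which member has the lower, that is the more negative, reaction energy is said only for differences above 1.0 kcal/mol; right-hand side less left-hand side, taken between the separate, relaxed molecules of the two sides: that is either member's reaction energy; structures are not part of the comparison: reactants and products are those optimised at B3LYP-D3(BJ)/def2-SVP for both levels.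

At M06-2X/def2-TZVP, -9.3 kcal/mol is computed as the reaction energy of the cyanomethyl member, -2.5 kcal/mol as that of the trifluoroacetyl member: a difference of 6.8 kcal/mol, and the cyanomethyl member lies lower.

At ωB97M-V/def2-TZVP the reaction energy of the cyanomethyl member is -11.4 kcal/mol and that of the trifluoroacetyl member -5.2 kcal/mol; the two differ by 6.2 kcal/mol, with the cyanomethyl member the lower.

The trifluoroacetyl member's reaction energy less the cyanomethyl member's equals the energy of an exchange on paper, in which the trifluoroacetyl member's reaction runs forwards and the cyanomethyl member's backwards.

The step from M06-2X/def2-TZVP to ωB97M-V/def2-TZVP changes the reaction energy of the cyanomethyl member by -2.1 kcal/mol and that of the trifluoroacetyl member by -2.7 kcal/mol; the difference between the two changes by 0.6 kcal/mol, from +6.8 kcal/mol to +6.2 kcal/mol.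

For 245 counted pairs from 216 reactions of the class, signs aside, the median is 2.2 kcal/mol for a reaction energy's shift and 0.2 kcal/mol for a difference's change, and 0.5 kcal/mol bounds the change in eight pairs out of ten; of 173 pairs with a lower member at M06-2X/def2-TZVP, that member is still the lower at ωB97M-V/def2-TZVP in 167, the other one in none, and the call is too close in 6; this pair was itself counted for the class.

Looking ahead to the next pair of this class, the difference at M06-2X/def2-TZVP is kept as the estimate at ωB97M-V/def2-TZVP, with 0.5 kcal/mol either way covering eight cases out of ten; the lower member stays the lower in 167 of 173 pairs that can be ranked; single reaction energies are shifted at least twice as much, 2.2 kcal/mol against 0.2 kcal/mol in the median; what is measured is the change of level, not the error of either level.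

The rule, applied to this pair, misses by 0.6 kcal/mol, outside the 0.5 kcal/mol allowed; the cyanomethyl member stays the lower member, at M06-2X/def2-TZVP and at ωB97M-V/def2-TZVP.

How often such an estimate holds was counted on some computed cases of the class; for further cases it may hold less often.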